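How high is the barrier in `[CH:5]#[N+:6][O-:4].CC(=O)O[CH:8]=[C:9](C)C>>CC(=O)O[C@H:8]1[O:4][N:6]=[CH:5][C:9]1(C)C`, and which bonds have to change on the way to the product?

Start with the bonds that have to be made: C5-C9 forms and O4-C8 forms. Nothing has to break outright: every pair of atoms bonded on the left of the arrow is still bonded on the right. The other changes are changes of bond order. C5-N6 is drawn as a triple bond and drops to a double bond, and C9-C8 drops to a single bond. N6-O4 is drawn as a single bond on both sides of the arrow.

Now look at the two partners. One is the smallest nitrile oxide, a chain of three heavy atoms. C5 carries one hydrogen, N6 bears a formal positive charge and O4 a formal negative one. The other partner is an enol acetate. C8 carries one hydrogen and the acetate oxygen, and C9 carries two methyl groups.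

The two ends of the chain add across the two alkene carbons. C5 joins the carbon with the two methyl groups, and O4 joins the carbon with the acetate oxygen. The formal charges on N6 and O4 are gone in the product.

The product holds a five-membered ring, which runs O4, N6, C5, C9, C8 and is an isoxazoline. C8 now bears two oxygens, O4 and the acetate oxygen, and C9 bears two methyl groups between C5 and C8. C5 keeps its hydrogen.

Both C5-C9 and O4-C8 form in the same step. At the transition state the reacting atoms C5, N6, O4, C8 and C9 form a ring of five atoms.

Each number in a solvent rests on single points at the gas-phase geometries, in electronic energy at B3LYP-D3(BJ)/def2-SVP, and is set against the gas phase; the barrier is counted from the complex of the two partners; up to 0.5 kcal/mol counts as about the same. For this step the calculation gives a barrier of 18.4 kcal/mol in the gas phase. With the conductor-like model, acetonitrile raises the barrier by 0.1 kcal/mol; toluene raises it by 0.1 kcal/mol: both count as about the same as in the gas phase. With SMD, acetonitrile lowers the barrier by 0.2 kcal/mol; toluene lowers it by 0.1 kcal/mol: both count as about the same as in the gas phase. The conductor-like model and SMD lie within 0.5 kcal/mol of each other in the barrier, for each solvent. Charges are IAO charges. The labelled atoms are C5, N6 and O4 of the nitrile oxide and C8 and C9 of the enol acetate; at them C5-C9 and O4-C8 form, C5-N6 drops to a double bond and C9-C8 drops to a single bond. At the transition state the labelled atoms bear 0.15 e less charge, signs aside, than at the reactant end of the path. Take 100 steps computed alike whose labelled atoms bear over 0.10 e less charge, signs aside, at the transition state: acetonitrile in the conductor-like model lowers the barrier in 31 of them, leaves it about the same in 36 and raises it in 33; this step is among the 36 with about the same barrier; in SMD acetonitrile leaves this step's barrier about the same.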